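`CC(C)(CC#N)[C:6]#[CH:3].C[BH:1]C>>CC(C)(CC#N)[C:6](=[CH2:3])[B:1](C)C`

`CC(C)(c1ccco1)[C:6]#[CH:3].C[BH:1]C>>CC(C)(c1ccco1)[C:6](=[CH2:3])[B:1](C)C`

Read from left to right, both reactions drawn here are of one class: each is a hydroboration of an alkyne by a free monomeric borane, boron and hydrogen adding to one side over four centres.

The two alkynes differ in one group: a cyanomethyl group in the cyanomethyl member, a 2-furyl group in the 2-furyl member. The cyanomethyl group is a methylene carbon carrying a cyano group. The 2-furyl group is a five-membered ring of four carbons and one oxygen, attached through a ring carbon bonded to that oxygen. In each member this group stands on a quaternary carbon that also bears two methyl groups and is bonded to the alkyne carbon C6. The changed group thus sits further off, on the carbon next to C6 and on no atom that gains or loses a bond. The other alkyne carbon, C3, is terminal and carries one hydrogen. The partner in both reactions is dimethylborane, whose boron B1 bears two methyl groups and the hydrogen H1. In both reactions C6-B1 forms, C3-H1 forms and B1-H1 breaks, and the triple bond between C6 and C3 is drawn as a double bond in the product. Each product is an alkenylborane: C6 carries the dimethylboryl group and the quaternary carbon, and C3 is a methylene end holding the former H1 and its original hydrogen.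

At 1.0 kcal/mol or less a gap counts as too close to call; the zero of both barriers is the separated molecules; the energies at both levels rest on the geometries optimised at B3LYP-D3(BJ)/def2-SVP; electronic energy and the gas phase hold for every barrier here. For the cyanomethyl member the barrier at M06-2X/def2-TZVP is 3.8 kcal/mol, for the 2-furyl member it is 2.6 kcal/mol; the 2-furyl member's is the lower by 1.2 kcal/mol. At ωB97M-V/def2-TZVP the calculation gives 3.3 kcal/mol for the cyanomethyl member and 2.3 kcal/mol for the 2-furyl member, a gap of 1.0 kcal/mol: too close to call. The barriers move by -0.5 kcal/mol for the cyanomethyl member and by -0.3 kcal/mol for the 2-furyl member between M06-2X/def2-TZVP and ωB97M-V/def2-TZVP; the 2-furyl member's barrier less the cyanomethyl member's makes a gap of -1.2 kcal/mol before the change and of -1.0 kcal/mol after, a move of 0.2 kcal/mol. Across 44 counted pairs of 38 reactions in this class, the median size of a barrier's move is 0.3 kcal/mol, that of a gap's move 0.2 kcal/mol; 0.4 kcal/mol or less holds for eight of ten gaps; of the 26 pairs whose gap is called at M06-2X/def2-TZVP, the order is kept at ωB97M-V/def2-TZVP by 23, turned round by none and too close to call for 3; the count holds this pair too. Turning to a further pair of the class, what the gap is at M06-2X/def2-TZVP serves as the estimate at ωB97M-V/def2-TZVP, and 0.4 kcal/mol is what eight of ten keep within; the barriers themselves move somewhat further: 0.3 kcal/mol in the median against 0.2 kcal/mol, less than twice as far; the 0.4 kcal/mol comes from the spread of the gaps' moves and holds nothing of the error of either level. This pair's gap moves by 0.2 kcal/mol, within the 0.4 kcal/mol that eight of ten keep; and the order that is called at M06-2X/def2-TZVP cannot be called at ωB97M-V/def2-TZVP.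

How often such an estimate holds was counted on some computed cases of the class; for further cases it may hold less often.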